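`O=C1CC[N+:5](=[CH2:2])[N-:4]1.C/[CH:3]=[CH:8]/C>>C[C@H:3]1[CH2:2][N:5]2CCC(=O)[N:4]2[C@@H:8]1C`

`O=C1CC[N+:5](=[CH2:2])[N-:4]1.C/[CH:3]=[CH:8]/CO>>C[C@@H:3]1[CH2:2][N:5]2CCC(=O)[N:4]2[C@H:8]1CO`

The two reactions drawn here belong to one class: read from left to right, each is a 1,3-dipolar cycloaddition of an azomethine imine to an alkene.

Same in the methyl member and the hydroxymethyl member: the azomethine imine. It is a five-membered ring holding two bonded nitrogens and a carbonyl group, with a methylene end outside the ring. N5 carries the formal plus charge and a double bond to that outside carbon, C2. N4 carries the formal minus charge and is bonded to the carbonyl carbon. Also the same: the alkene is drawn trans, with the double bond between C3 and C8, and C3 bears a methyl group.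

Bond changes, for both members: two bonds form, C2-C3 and N4-C8. C2-N5 drops to a single bond, and C3-C8 drops to a single bond. The formal charges on N4 and N5 are gone in the products.

The one change is the group on C8: a methyl group in the methyl member, a hydroxymethyl group in the hydroxymethyl member. It sits directly on a reacting atom. C8 is one end of the new N4-C8 bond.

Each product is a neutral bicycle of two five-membered rings sharing the bond between the two nitrogens. The carbonyl group stays as drawn.

The numbers compared are electronic energies at B3LYP-D3(BJ)/def2-SVP; both media use one set of geometries, optimised in the gas phase; the two barriers have the same kind of zero: the separated molecules; at 1.0 kcal/mol or less a gap counts as too close to call.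

In the gas phase the barrier is 6.9 kcal/mol for the methyl member and 2.8 kcal/mol for the hydroxymethyl member; the hydroxymethyl member's is the lower by 4.1 kcal/mol.

In a conductor-like polarizable continuum model of toluene one finds a barrier of 9.0 kcal/mol for the methyl member and of 5.6 kcal/mol for the hydroxymethyl member: the two lie 3.4 kcal/mol apart, and the hydroxymethyl member has the lower barrier.

The barriers move by +2.1 kcal/mol for the methyl member and by +2.8 kcal/mol for the hydroxymethyl member between the gas phase and the conductor-like model of toluene; taken as the hydroxymethyl member's barrier less the methyl member's, the gap is -4.1 kcal/mol in the gas phase and -3.4 kcal/mol in the conductor-like model of toluene, a move of 0.7 kcal/mol.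

Among 105 counted pairs that 134 reactions of the class form, 2.2 kcal/mol is the median size of a barrier's move and 0.4 kcal/mol that of a gap's; eight of ten gaps move by 0.7 kcal/mol or less; taken over the 79 pairs whose gap is called in the gas phase: the same order in the conductor-like model of toluene in 76, the other order in none, too close to call in 3; this pair is among those counted.

With a further pair of the class in view, the gap in the gas phase carries over to the conductor-like model of toluene as it is, within 0.7 kcal/mol in eight cases of ten; a barrier by itself moves by 2.2 kcal/mol in the median, at least twice as far as a gap (0.4 kcal/mol); these numbers leave aside how near the continuum model comes to the truth.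

For this pair the gap's move is 0.7 kcal/mol: within the 0.7 kcal/mol that covers eight cases of ten; the order of the two holds, with the hydroxymethyl member the lower in the gas phase as in the conductor-like model of toluene.

How often such an estimate holds was counted on some computed cases of the class; for further cases it may hold less often.

Where a member can go endo or exo, its exo transition state is the one taken; the endo paths are not compared here.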